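What could the forecaster see, and what could it not? It saw two drawn molecules and the bonds that change, and it saw no energy, length or bond order from any calculation. The step as drawn is `CO[B:9](OC)[CH2:8][C:1]#[CH:2].FC[CH:7]=[O:6]>>CO[B:9](OC)[O:6][C@@H:7](CF)[CH:2]=[C:1]=[CH2:8]`. Two bonds form, C2-C7 and B9-O6, and one breaks, C8-B9. As drawn, from left to right, this step is a propargylboration of an aldehyde, in which the far end of the triple bond takes the carbonyl carbon over a ring of six. Partner A is `[CH:2]#[C:1][CH2:8][B:9](OC)OC`, which bears C1, C2, C8 and B9, and partner B is `[O:6]=[CH:7]CF`, which bears O6 and C7. In the first molecule B9 carries two methoxy groups and C8, and C8 is joined to C1, which is triple-bonded to the terminal carbon C2. In the second, O6 is double-bonded to C7, and C7 bears the fluoromethyl group. Across the step C1-C8 rises to a double bond, the triple bond C2-C1 becomes a double bond, and O6-C7 drops to a single bond.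

From the structures alone, what can be reasoned? The forecaster pictured a closed ring of six atoms, with B9 binding O6 as a Lewis acid and C2 attacking C7. It reasoned that the two methoxy groups would temper the acidity of boron and raise the barrier. The forecaster thought the fluoromethyl group would make C7 more electrophilic and lower the barrier somewhat. It judged these effects against each other, counting from a complex of the two partners, to reach one figure for the barrier. The forecaster expected the boron-oxygen bond to have come a good part of the way. The boron-carbon bond should be stretched somewhat, and the carbon-carbon bond should still be long. It concluded that making and breaking would be balanced, with the transition state central on the path. It guessed one length for each of the two boron bonds.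

Now the checks, one at a time. Is there a true saddle point to speak of? The optimised transition state carries a single imaginary frequency of 268i cm-1. Of the stretching of the three forming and breaking bonds in the imaginary mode, C2-C7 makes up 79%.

How high is the climb to it? What follows is electronic energy at ωB97M-V/def2-TZVP on geometries from B3LYP-D3(BJ)/def2-SVP in the gas phase wherever nothing else is named, with each barrier counted from the complex of the two partners. The calculation arrives at a barrier of 14.1 kcal/mol in electronic energy above the complex of the two partners at ωB97M-V/def2-TZVP//B3LYP-D3(BJ)/def2-SVP in the gas phase. The blind forecast of 18.0 kcal/mol for the barrier in electronic energy above the complex of the two partners at ωB97M-V/def2-TZVP//B3LYP-D3(BJ)/def2-SVP in the gas phase was 3.9 kcal/mol too high.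

What lies at the other end of the path? Between the two minima stands a -37.8 kcal/mol reaction energy in electronic energy between the minima at the two ends of the path at ωB97M-V/def2-TZVP//B3LYP-D3(BJ)/def2-SVP in the gas phase.

What does the climb pay for? The saddle point demands 33.5 kcal/mol of electronic energy to distort partner A into its transition-state shape at B3LYP-D3(BJ)/def2-SVP in the gas phase. It also demands 7.8 kcal/mol of electronic energy to distort partner B into its transition-state shape at B3LYP-D3(BJ)/def2-SVP in the gas phase. Set against these stands an electronic interaction energy of -41.0 kcal/mol between the two distorted partners at the transition state at B3LYP-D3(BJ)/def2-SVP in the gas phase.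

Which pair of frontier orbitals faces which? The calculation places the HOMO of partner A at -6.8 eV at B3LYP-D3(BJ)/def2-SVP and the LUMO of partner B at -1.3 eV at B3LYP-D3(BJ)/def2-SVP. The gap from the HOMO of partner B to the LUMO of partner A at B3LYP-D3(BJ)/def2-SVP, 8.6 eV, is larger than the gap from the HOMO of partner A to the LUMO of partner B at B3LYP-D3(BJ)/def2-SVP, 5.5 eV.

The geometry needs its own check, bond by bond, beginning with the carbon-carbon link that the step must make. Here the optimised structure has C2-C7 measuring 2.27 Å at the transition state, and the finished bond stands at C2-C7 measuring 1.52 Å at the product end of the path.

The link between boron and oxygen comes next. The finished bond stands at B9-O6 measuring 1.37 Å, and the saddle point has B9-O6 measuring 1.61 Å at the transition state. The forecast of 1.65 Å for B9-O6 was 0.04 Å too long, which counts as a hit.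

What of the bond that must break? The path starts from C8-B9 measuring 1.60 Å at the reactant end of the path, and the saddle point has C8-B9 measuring 1.73 Å at the transition state. The forecast of 1.75 Å for C8-B9 was 0.02 Å too long, which counts as a hit.

Lengths of different bonds still have to be put on one scale, and that asks for bond orders. Bond orders are Wiberg bond orders in the IAO basis and charges are IAO charges, at B3LYP-D3(BJ)/def2-SVP. The three forming and breaking bonds show a C2-C7 bond order of 0.25 at the transition state, a B9-O6 bond order of 0.63 and a C8-B9 bond order of 0.70. Around the ring the structure has a C1-C8 bond order of 1.22, a C2-C1 bond order of 2.53 and an O6-C7 bond order of 1.47.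

Where, then, does the saddle point stand on the path? Taking each bond by its own start and finish, C2-C7 stands at 25% of its change in bond order. Next, B9-O6 stands at 56% of its change in bond order. For the breaking bond, C8-B9 stands at 24% of its change in bond order. On average the three forming and breaking bonds stand at 35% of their change in bond order, and the calculation adds a synchronicity of 0.70 at the transition state. The blind forecast that the transition state would be central does not hold: the transition state is early.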